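`CS[C:9](=[S:2])[O:3][c:4]1cccc(-c2ccccc2)c1`

The bonds to be made and broken are C4-S2 and C4-O3, and you can read both from the reaction as drawn: `CS[C:9](=[S:2])[O:3][c:4]1cccc(-c2ccccc2)c1>>CS[C:9]([S:2][c:4]1cccc(-c2ccccc2)c1)=[O:3]`. As drawn, from left to right, this step is a 1,3 shift of an aryl group from oxygen to sulfur in O-aryl thiono compounds. What is the reactant, then? Start at C9, the carbon that holds the functional group together. It carries three atoms: S2 by a double bond, O3 by a single bond, and the sulfur of a methylthio group by a single bond. O3 links C9 to C4, and C4 is a carbon of a benzene ring. What else sits on that ring? A phenyl group stands meta to C4, and the other four ring carbons carry hydrogen. And what does S2 carry in the reactant? It is a terminal atom, bonded to C9 alone. Count along the chain from S2 to C4 and you pass through C9 and O3, which puts these two atoms three bonds apart. What is new in the product? C4-S2 forms and C4-O3 breaks, so the ring carbon C4 bears S2 in place of O3. O3-C9 rises to a double bond and C9-S2 drops to a single bond: O3 is now a carbonyl oxygen on C9, and S2 bridges C9 and C4. Geometries from B3LYP-D3(BJ)/def2-SVP; on them electronic energies in the gas phase, barriers from the reactant at its lowest located minimum. This step's barrier is 44.3 kcal/mol at M06-2X/def2-TZVP and 41.8 kcal/mol at ωB97M-V/def2-TZVP: it moves by -2.5 kcal/mol. Of its class 253 steps are computed alike: for them that move has a median of -2.6 kcal/mol, and eight of ten lie between -2.8 kcal/mol and -2.4 kcal/mol: this step lies inside that span. For a next step computed alike expect the barrier at ωB97M-V/def2-TZVP within 0.2 kcal/mol of its barrier at M06-2X/def2-TZVP plus the class's median: among the steps counted the allowance covered eight of ten or more. Before anything is added, this step's two barriers stand 2.5 kcal/mol apart; once the median is added the distance is 0.1 kcal/mol (the sum: 41.7 kcal/mol): within the allowance. This step is itself among the 253 steps counted.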